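Reading `C/[N+:3]([CH2-:6])=[CH:2]/C.CO[CH:7]=[CH2:1]>>CO[C@H:7]1[C@H:2](C)[N:3](C)[CH2:6][CH2:1]1` for what sits at the reacting atoms: a methyl group on N3, a methyl group on C2, a methoxy group on C7, and only hydrogens on C6 and C1. As drawn, from left to right, this step is a 1,3-dipolar cycloaddition of an azomethine ylide to an alkene. Left side, two molecules. The ylide is a chain of three atoms, C2, N3 and C6: C2 carries one hydrogen beside its methyl group and is drawn double-bonded to N3, which holds the formal plus charge, while C6 is a methylene end with the formal minus charge. The alkene is methyl vinyl ether, with C7 double-bonded to C1, a methylene end. Right side, one neutral molecule: a pyrrolidine whose five-membered ring runs N3, C2, C7, C1, C6. New bonds: C2-C7 and C6-C1. As drawn, none breaks outright; C2-N3 drops to a single bond, and C7-C1 drops to a single bond. C2 and C7 are drawn as stereocentres, ring neighbours. A reaction energy is the difference between the separate, relaxed molecules of the two sides; only the level of the energy changes: the geometries are those of B3LYP-D3(BJ)/def2-SVP; electronic energies in the gas phase are used throughout. For this step the calculation gives a reaction energy of -63.3 kcal/mol at B3LYP-D3(BJ)/def2-SVP and of -56.2 kcal/mol at B3LYP-D3(BJ)/def2-TZVP: a shift of +7.1 kcal/mol. For this class (449 counted steps), shifts run from +5.9 kcal/mol to +8.0 kcal/mol in eight cases of ten, with a median of +6.7 kcal/mol; this step, one of those counted, lies inside that span. For a further step in this class, its reaction energy at B3LYP-D3(BJ)/def2-SVP plus 6.7 kcal/mol stands for the one at B3LYP-D3(BJ)/def2-TZVP, usually to within 1.3 kcal/mol (how far the span above reaches from its median); it is the shift's spread that the margin measures: how near either level comes to the true value is another matter. On this step: -63.3 kcal/mol plus 6.7 kcal/mol gives -56.6 kcal/mol, where B3LYP-D3(BJ)/def2-TZVP gives -56.2 kcal/mol; 0.4 kcal/mol apart, inside the margin.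

How often such an estimate holds was counted on some computed cases of the class; for further cases it may hold less often.

On the same geometries the more reliable ωB97M-V/def2-TZVP gives this step a reaction energy of -68.4 kcal/mol.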